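Question: for the addition of dihydrogen `[H][H]` to the spiro azirine `C[C:9]1=[N:6][C:7]12CO2`, giving `CC/N=C1\CO1`, how high is the barrier, how long are the changing bonds at the saddle point, and where does the saddle point stand between the two sides?

The forecaster's first thought was that dihydrogen would have to be split by a single carbon atom, with no metal and no polar partner to help. The drawn structures show what is asked of the atoms. Both hydrogen atoms are attached to C9 in the product. C9-Ha forms and C9-Hb forms, and Ha-Hb breaks. In the reactant C9, N6 and C7 make up a three-membered ring. C9-C7 breaks, and the product has no such ring. C9-N6 drops to a single bond and C7-N6 rises to a double bond. The oxirane ring at C7 stands in reactant and product alike.

The forecaster reasoned that a compact arrangement of this kind would give poor orbital overlap, since the carbon that takes both hydrogens would be changing from planar to tetrahedral while it does so. It thought that the methyl group would help only slightly. The forecaster expected a very high barrier for breaking so strong a bond unaided, and it reasoned that the opening of the azirine ring would keep the barrier from being higher still. For the geometry, the forecaster expected the bond between the two hydrogens to be stretched but still intact, and it guessed that the new bond from C9 to Hb would be roughly in the middle of its formation. The forecaster judged that bond making and bond breaking would both be partly advanced in a moderately exothermic reaction, so that the transition state should be central.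

Now the geometry of the saddle point. The calculation gives 1.30 Å for C9-Ha and 1.32 Å for C9-Hb and 0.91 Å for Ha-Hb and 1.50 Å for C9-C7 at the transition state. For the two new bonds to hydrogen, C9-Ha at the transition state, 1.30 Å, and C9-Hb, 1.32 Å, are about the same.

How far has each bond changed? Here bond orders are Wiberg bond orders in the IAO basis and charges are IAO charges, at B3LYP-D3(BJ)/def2-SVP on the data set's geometries. On the two bonds that break: Ha-Hb has made 64% of its change in bond order at the transition state, and C9-C7 has made 19% of its change in bond order. On the two bonds that form: C9-Ha has made 50% of its change in bond order, and C9-Hb has made 40% of its change in bond order. Over all of them, on average the four forming and breaking bonds stand at 43% of their change in bond order. For the ring bond against the hydrogen molecule, at the transition state, Ha-Hb is further along than C9-C7. The two bonds to nitrogen appear as C9-N6 with a bond order of 1.14 at the transition state and C7-N6 with a bond order of 1.19.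

Next the energies, for which barriers are counted from the separate reactants, each as the data set optimised it on its own; unless something else is named they are given in electronic energy, in the gas phase, at B3LYP-D3/TZVP. The energies are the RGD1 data set's own, at B3LYP-D3/TZVP; the set assigned the saddle point to this reaction with a trained classifier and reports no path followed from it at a DFT level; bond orders and charges are ours, at B3LYP-D3(BJ)/def2-SVP on the data set's geometries. The calculation gives a barrier of 56.0 kcal/mol in electronic energy at B3LYP-D3/TZVP in the gas phase (above the separate reactants, each as the data set optimised it on its own). Between the two sides it gives a reaction energy of -52.7 kcal/mol in electronic energy at B3LYP-D3/TZVP in the gas phase (between the molecules of the two sides, each as the data set optimised it on its own). For the way back it gives a 108.7 kcal/mol reverse barrier in electronic energy at B3LYP-D3/TZVP in the gas phase (above the product as the data set optimised it on its own).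

The verdicts, item by item. On the barrier: the blind forecast of 62.0 kcal/mol for the barrier in electronic energy at B3LYP-D3/TZVP in the gas phase (above the separate reactants, each as the data set optimised it on its own) came out 6.0 kcal/mol too high. On the bond from C9 to Hb: the blind forecast of 1.45 Å for C9-Hb at the transition state came out 0.13 Å too long, which counts as a hit. On the bond between the hydrogens: the forecast of 1.05 Å for Ha-Hb came out 0.14 Å too long, which counts as a hit. On the position of the saddle point: the blind forecast that the transition state would be central holds: the saddle point is central.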